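In `C/[CH:4]=[S+:7]/[O-:9].c1coc([C:5]2=[CH:2]CCCC2)n1>>C[C@H:4]1[S:7][O:9][C@H:2]2CCCC[C@@:5]12c1ncco1`, C4 carries a methyl group and a hydrogen atom and stands double-bonded to S7, the positively charged sulfur, which in turn bears the negatively charged O9. In the other partner, C5 and C2 share the double bond of a six-membered carbon ring. C5 carries an oxazole ring, attached through the carbon between its oxygen and its nitrogen, and C2 carries one hydrogen atom. The drawing demands two new bonds, C4-C5 and O9-C2. C4-S7 drops to a single bond, and C5-C2 drops to a single bond. The step drawn here, read from left to right, is a 1,3-dipolar cycloaddition of a sulfine (a thiocarbonyl oxide) to an alkene.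

How high is the barrier of this step? From which point is it counted, and what becomes of the number on the same geometries at other levels? A convention comes first: barriers are counted from the separated molecules; unless something else is named they are given in electronic energy, in the gas phase, at ωB97M-V/def2-TZVP//B3LYP-D3(BJ)/def2-SVP. For this step the calculation arrives at a barrier in electronic energy above the separated molecules at ωB97M-V/def2-TZVP//B3LYP-D3(BJ)/def2-SVP in the gas phase that comes to 20.2 kcal/mol.

The two partners also form a complex, and the minimum of that complex is a starting point of its own. From there the climb comes out as a barrier in electronic energy above the complex of the two partners at ωB97M-V/def2-TZVP//B3LYP-D3(BJ)/def2-SVP in the gas phase that comes to 27.9 kcal/mol. How far apart do the two starting points lie? Counted from the complex of the two partners the barrier in electronic energy at B3LYP-D3(BJ)/def2-SVP in the gas phase is 11.5 kcal/mol higher than counted from the separated molecules. Keep basis-set superposition in mind: with a double-zeta basis, partners that sit close use each other's basis functions, so the complex and the saddle point both come out a few kcal/mol too low relative to the separated molecules.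

The next comparison keeps the structures fixed and changes the method behind the energy. What does each level give? Side by side, on the geometries optimised at B3LYP-D3(BJ)/def2-SVP, the saddle point's and those of the minima on both sides, the barrier in electronic energy above the separated molecules in the gas phase comes to 9.0 kcal/mol at B3LYP-D3(BJ)/def2-SVP, 22.5 kcal/mol at B3LYP/6-31G(d), 10.2 kcal/mol at B3LYP-D3(BJ)/6-31G(d), 16.9 kcal/mol at ωB97X-D/6-311+G(d,p) and 20.2 kcal/mol at ωB97M-V/def2-TZVP. Each shift below is counted against the level of the geometries. For the first comparison, in electronic energy in the gas phase, the change from B3LYP-D3(BJ)/def2-SVP to B3LYP/6-31G(d)//B3LYP-D3(BJ)/def2-SVP raises the barrier, counted from the separated molecules, by 13.5 kcal/mol. For the second, in electronic energy in the gas phase, the change from B3LYP-D3(BJ)/def2-SVP to B3LYP-D3(BJ)/6-31G(d)//B3LYP-D3(BJ)/def2-SVP raises the barrier, counted from the separated molecules, by 1.2 kcal/mol. For the third, in electronic energy in the gas phase, the change from B3LYP-D3(BJ)/def2-SVP to ωB97X-D/6-311+G(d,p)//B3LYP-D3(BJ)/def2-SVP raises the barrier, counted from the separated molecules, by 7.9 kcal/mol.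

Where does the step lead? In the product `C[C@H:4]1[S:7][O:9][C@H:2]2CCCC[C@:5]21c1ncco1`, the atoms C4, S7, O9, C2 and C5 make up a ring of five atoms, fused to the six-membered carbon ring at C2 and C5. The path ends with a reaction energy of -24.1 kcal/mol in electronic energy between the minima at the two ends of the path at B3LYP-D3(BJ)/def2-SVP in the gas phase. The calculation also gives a reaction energy of -21.7 kcal/mol in electronic energy between the minima at the two ends of the path at ωB97M-V/def2-TZVP//B3LYP-D3(BJ)/def2-SVP in the gas phase.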